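Note to self: the bonds at issue in `C[C@@H](O[Si](C)(C)C)[CH:2]=[O+:9][BH3-:8]>>C[C@@H](O[Si](C)(C)C)[CH2:2][O:9][BH2:8]` are H8-C2, which forms, and B8-H8, which breaks.

The step drawn here, read from left to right, is a hydride shift from boron to carbon in the Lewis adduct of a borane and a carbonyl compound.

On the left stands `[BH3-:8][O+:9]=[CH:2][C@@H](C)O[Si](C)(C)C`, an aldehyde bound through its oxygen O9 to a borane. O9 carries a formal positive charge and has a double bond to C2 and a single bond to B8. B8 carries a formal negative charge and three hydrogens, and H8 is one of those three. C2 is the aldehyde carbon: besides O9 it bears one hydrogen and the stereocentre carbon, which holds a methyl group, a hydrogen and an oxygen capped by a trimethylsilyl group.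

On the right stands `[BH2:8][O:9][CH2:2][C@@H](C)O[Si](C)(C)C`, with no formal charge on any atom. The former H8 is now bonded to C2, which has become a methylene carbon with two hydrogens. C2-O9 drops to a single bond. B8 is left with two hydrogens and O9, three bonds in all.

Every barrier here is an electronic energy at B3LYP-D3(BJ)/def2-SVP; a barrier is counted from the reactant at its lowest located minimum; nothing was optimised in a solvent model: the gas-phase geometries are kept, and the energy in such a model is computed on them as they are.

For this step a barrier of 18.4 kcal/mol in a conductor-like polarizable continuum model of acetonitrile stands beside one of 18.7 kcal/mol in the SMD (solvation model based on density) continuum model of acetonitrile; the shift with the change of model is +0.3 kcal/mol.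

Looking at all 257 counted steps of this class, eight of ten shifts lie from +0.3 kcal/mol to +0.8 kcal/mol, around a median of +0.6 kcal/mol; this step, itself counted, lies at the lower edge of that span.

Should a further step of the class come up, add 0.6 kcal/mol to the value in the conductor-like model of acetonitrile, and the result estimates that step's barrier in the SMD model of acetonitrile, in most cases within 0.3 kcal/mol, the span's greatest distance from the median; that margin is on the change of model alone.

With this step's own numbers the rule reads 18.4 kcal/mol plus 0.6 kcal/mol, or 19.0 kcal/mol; the calculation in the SMD model of acetonitrile gives 18.7 kcal/mol, so that 0.3 kcal/mol lies between the two, inside the margin; with nothing added the gap would be the same, 0.3 kcal/mol.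

How often such an estimate holds was counted on some computed cases of the class; for further cases it may hold less often.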